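Student: if someone has nothing but the drawn structures of this rearrangement, how near can they come to its barrier and to the look of its transition state?

Let me begin with what the forecaster had. It saw the reactant `C[C:6](=O)[CH:2](C)O[CH:1]=[C:4](C)C` and the product `C[C:6](=O)[C:4](C)(C)[CH:1]1O[CH:2]1C`, the bonds that change, and the method that was to be used. It saw no energy, no length and no bond order from the calculation.

Read the drawings yourself. In the reactant, C2 carries a methyl group, the ether oxygen and the acetyl carbon C6. The same oxygen is joined to C1, and C1 is drawn with a double bond to C4, which bears two methyl groups. In the product, the acetyl group sits on C4, and C2, C1 and the oxygen make a three-membered ring. So C2-C6 breaks, C6-C4 forms, and C2-C1 forms. The reacting atoms C2, C6, C4 and C1 make up a ring of four atoms at the transition state.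

Now the reasoning. The forecaster pictured a compact arrangement with the acetyl carbon bridging C2 and C4. It reasoned that the oxygen on C2 and the carbonyl group on C6 would ease the stretching of C2-C6, and that this should make the barrier lower than for an acyl shift in a plain hydrocarbon. Against this, the forecaster argued that the making of a quaternary carbon and of a small ring should cost energy. The forecaster thought that three bond changes at once would find scant pericyclic help, so the climb should be costly. It also expected the product to lie above the reactant, and it inferred that the transition state would be late. On that reading the closing C2-C1 contact should be close to a full bond, and the departing C2-C6 bond should be stretched a long way.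

Then the geometry of the saddle point. The optimised structure has C2-C1 at 1.88 Å at the transition state, against C2-C1 at 1.48 Å at the product end of the path. The blind forecast of 1.95 Å for C2-C1 at the transition state was 0.07 Å too long, which counts as a hit. The departing bond starts as C2-C6 at 1.54 Å at the reactant end of the path and is found as C2-C6 at 2.08 Å at the transition state. For this bond, the forecast of 2.25 Å for C2-C6 was 0.17 Å too long. The third bond appears as C6-C4 at 1.85 Å.

How far has each bond come? A convention is needed: bond orders are Wiberg bond orders in the IAO basis and charges are IAO charges, at B3LYP-D3(BJ)/def2-SVP. By this count C2-C1 has covered 30% of the way to its product bond order at the transition state, and C6-C4 has covered 58% of the way to its product bond order. For the breaking bond, C2-C6 has covered 54% of the way to its product bond order. Over all of them, the three forming and breaking bonds have made 47% of their change in bond order on average. On the place of the saddle point along the path, the blind forecast that the transition state would be late does not hold: this is a central transition state.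

Last the energy, again with a convention: unless something else is named, an energy here is an electronic energy at ωB97M-V/def2-TZVP on geometries from B3LYP-D3(BJ)/def2-SVP in the gas phase, and a barrier is counted from the minimum at the reactant end of the path. The product end comes with a 4.1 kcal/mol reaction energy in electronic energy between the minima at the two ends of the path at ωB97M-V/def2-TZVP//B3LYP-D3(BJ)/def2-SVP in the gas phase. Across the methods, the barrier in electronic energy above the minimum at the reactant end of the path in the gas phase, always with the saddle point and the minima on both sides as optimised at B3LYP-D3(BJ)/def2-SVP, comes to 76.1 kcal/mol at B3LYP-D3(BJ)/def2-SVP, 75.9 kcal/mol at M06-2X/def2-TZVP and 77.0 kcal/mol at ωB97M-V/def2-TZVP. As to the height of the climb, the blind forecast of 52.0 kcal/mol for the barrier in electronic energy above the minimum at the reactant end of the path at ωB97M-V/def2-TZVP//B3LYP-D3(BJ)/def2-SVP in the gas phase was 25.0 kcal/mol too low.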